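The question is what the barrier of this step is, and how many correct numbers one saddle point can carry.

The bonds to be made and broken stand in the reaction as drawn, `COC(=O)[C@H]1[C@H](OC)[C@H:8]2[CH:5]=[N:9][C@:2]1(C)[N:1]=[N:4]2>>COC(=O)[C@H]1[C@H](OC)[CH:8]=[CH:5][N:9]=[C:2]1C.[N:4]#[N:1]`. C2-N1 and N4-C8 break, and no pair of atoms that was unbonded becomes bonded. Among the bonds that stay, C5-N9 drops to a single bond, C2-N9 rises to a double bond, and C8-C5 rises to a double bond. N1-N4 is drawn double in the reactant and triple in dinitrogen. C2 bears the methyl group, and the two carbons that link C2 to C8 carry the ester group and the methoxy group. As drawn, from left to right, this step is a retro-Diels-Alder loss of dinitrogen from the bicyclic adduct of an azine and an alkene.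

Three things are open. How high does the saddle point stand above the reactant? Does that height stay put when the same geometries are evaluated at other levels? What becomes of it when a continuum medium surrounds the molecule?

The height needs a convention: what follows is electronic energy at ωB97M-V/def2-TZVP on geometries from B3LYP-D3(BJ)/def2-SVP in the gas phase wherever nothing else is named, with each barrier counted from the reactant at its lowest located minimum. In the calculation, the step has a barrier in electronic energy above the reactant at its lowest located minimum at ωB97M-V/def2-TZVP//B3LYP-D3(BJ)/def2-SVP in the gas phase that comes to 9.7 kcal/mol.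

That figure belongs to one level, and the same structures can carry others. On the geometries optimised at B3LYP-D3(BJ)/def2-SVP, the saddle point's and those of the minima on both sides, the barrier in electronic energy above the reactant at its lowest located minimum in the gas phase comes to 6.4 kcal/mol at B3LYP-D3(BJ)/def2-SVP, 8.5 kcal/mol at M06-2X/6-311+G(d,p), 8.9 kcal/mol at PBE0-D3(BJ)/def2-TZVP, 11.0 kcal/mol at ωB97X-D/def2-SVP and 9.7 kcal/mol at ωB97M-V/def2-TZVP. For three of these, a shift against the geometry's own level can be stated on its own. In electronic energy in the gas phase, the change from B3LYP-D3(BJ)/def2-SVP to M06-2X/6-311+G(d,p)//B3LYP-D3(BJ)/def2-SVP raises the barrier, counted from the reactant at its lowest located minimum, by 2.1 kcal/mol. Likewise, in electronic energy in the gas phase, the change from B3LYP-D3(BJ)/def2-SVP to PBE0-D3(BJ)/def2-TZVP//B3LYP-D3(BJ)/def2-SVP raises the barrier, counted from the reactant at its lowest located minimum, by 2.5 kcal/mol. Finally, in electronic energy in the gas phase, the change from B3LYP-D3(BJ)/def2-SVP to ωB97X-D/def2-SVP//B3LYP-D3(BJ)/def2-SVP raises the barrier, counted from the reactant at its lowest located minimum, by 4.6 kcal/mol.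

What remains is the medium, with three continuum settings to go through. Going from the gas phase to a conductor-like polarizable continuum model of toluene at B3LYP-D3(BJ)/def2-SVP, in electronic energy, moves the barrier, counted from the reactant at its lowest located minimum, by 1.0 kcal/mol, which counts as about the same. Going from the gas phase to a conductor-like polarizable continuum model of acetonitrile at B3LYP-D3(BJ)/def2-SVP, in electronic energy, raises the barrier, counted from the reactant at its lowest located minimum, by 1.8 kcal/mol. Likewise, going from the gas phase to the SMD (solvation model based on density) continuum model of acetonitrile at B3LYP-D3(BJ)/def2-SVP, in electronic energy, raises the barrier, counted from the reactant at its lowest located minimum, by 2.2 kcal/mol.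

The saddle point leads on to the products as drawn, `COC(=O)[C@@H]1C(C)=NC=C[C@H]1OC` and `N#N`. The step has a -35.9 kcal/mol reaction energy in electronic energy between the minima at the two ends of the path at B3LYP-D3(BJ)/def2-SVP in the gas phase. It has a -37.7 kcal/mol reaction energy in electronic energy between the minima at the two ends of the path at ωB97M-V/def2-TZVP//B3LYP-D3(BJ)/def2-SVP in the gas phase.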